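Notes to self, starting at the reactant end of the path, where every bond is still as drawn. The reactant is `Cc1coc(N)c1O`, with labels `C[c:8]1[cH:1]o[c:5](N)[c:6]1O`. It is a five-membered ring of four carbons and one oxygen. The ring oxygen is joined to C1 on one side and to C5 on the other. C1 carries a hydrogen, C5 carries the amino group, C6 carries the hydroxyl group and C8 carries the methyl group. Going round the carbons, the sequence is C1, C8, C6, C5.

The product is `CC1=C(O)[C@@]2(N)O[C@@H]12`, with labels `C[C:8]1=[C:6](O)[C@@:5]2(N)O[C@H:1]21`. Here C1 and C5 are bonded to each other. Both are still joined to the oxygen, so a three-membered ring of C1, C5 and oxygen has appeared, fused to a four-membered ring of C1, C8, C6 and C5. The whole change is `C[c:8]1[cH:1]o[c:5](N)[c:6]1O>>C[C:8]1=[C:6](O)[C@@:5]2(N)O[C@H:1]21`.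

Bookkeeping of the bonds, read off the two drawings. C5-C1 forms, and it is the only new bond. C5-C6 drops to a single bond. C6-C8 rises to a double bond. C8-C1 drops to a single bond. Nothing is cut. The reacting atoms at the transition state make the four-membered ring of C1, C8, C6 and C5, while C1 and C5 also make a ring of three atoms with the ring oxygen, a spectator.

Questions to carry along the path. Where in the stretch of bond change does the transition state lie? How long is the new bond there, and what is its bond order? How high is the barrier? Does the path have one stage or several?

Conventions before any number: charges are IAO charges and bond orders are Wiberg bond orders in the IAO basis. For the energies, barriers are counted from the minimum at the reactant end of the path; unless something else is named they are given in electronic energy, in the gas phase, at B3LYP-D3(BJ)/def2-SVP.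

On the number of stages, the path has a single stage. That leaves one top to find.

The thing to watch across the ring is the distance between C1 and C5, the two carbons flanking the oxygen. Walking from the reactant end, the calculation gives that at 36% of the stretch of the path in which the bonds change the electronic energy at B3LYP-D3(BJ)/def2-SVP in the gas phase is 84.1 kcal/mol above the minimum at the reactant end of the path, with C5-C1 at 1.92 Å (bond order 0.44). As for where the top is, the transition state comes at 36% of the stretch of the path in which the bonds change. In terms of bond progress, judged by how far the bond changes have come, the transition state is central. For the new bond itself, the calculation gives that C5-C1 reaches half of its change at 44% of the stretch of the path in which the bonds change.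

So the height of this point is the barrier of the step: the calculation gives a barrier in electronic energy above the minimum at the reactant end of the path at B3LYP-D3(BJ)/def2-SVP in the gas phase that comes to 84.1 kcal/mol. A single-point energy on the same geometry gives a barrier in electronic energy above the minimum at the reactant end of the path at ωB97M-V/def2-TZVP//B3LYP-D3(BJ)/def2-SVP in the gas phase that comes to 82.6 kcal/mol.

Next, look beyond the top toward the product end and check the same pair of carbons again, plus the energy at that place. There the calculation gives that at 73% of the stretch of the path in which the bonds change the electronic energy at B3LYP-D3(BJ)/def2-SVP in the gas phase is 77.5 kcal/mol above the minimum at the reactant end of the path, with C5-C1 at 1.68 Å (bond order 0.74).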